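Read by their atom labels, the bonds to be made and broken are those of `C[C:1](C)=[S+:6][O-:7].O=C/[CH:8]=[CH:5]/c1ccco1>>C[C:1]1(C)[S:6][O:7][C@H:8](C=O)[C@H:5]1c1ccco1`. The step drawn here, read from left to right, is a 1,3-dipolar cycloaddition of a sulfine (a thiocarbonyl oxide) to an alkene. Two bonds form, C1-C5 and O7-C8, and no bond between the labelled atoms is lost outright. C1-S6 drops to a single bond. C5-C8 drops to a single bond as well. S6-O7 is drawn as a single bond on both sides of the arrow. The sulfine `C[C:1](C)=[S+:6][O-:7]` is the three-atom partner: its carbon C1 carries two methyl groups and a double bond to S6, S6 has a formal positive charge, and O7, bonded to S6 alone, has a formal negative charge. The alkene `O=C/[CH:8]=[CH:5]/c1ccco1` is the two-atom partner: C5 and C8 are joined by the double bond, and each carries one hydrogen. C8 carries a formyl group. C5 carries a furan ring, attached through the ring carbon next to the furan oxygen, and the two substituents are trans across the double bond as drawn. C1 meets C5, the alkene carbon with the furan ring, and O7 meets C8, the carbon with the formyl group. The shape of the transition state is exo, with the formyl group s-cis to the reacting C5-C8 double bond, and the reacting atoms form a ring of five atoms there. The product `C[C:1]1(C)[S:6][O:7][C@H:8](C=O)[C@H:5]1c1ccco1` holds a new saturated ring of five atoms, in which sulfur and oxygen are neighbours and neither bears a formal charge. C5 and C8 are both stereocentres as drawn, and the formyl group and the furan ring are unchanged.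

Geometries from B3LYP-D3(BJ)/def2-SVP; on them electronic energies in the gas phase, barriers from the separated molecules. From B3LYP/def2-SVP to B3LYP-D3(BJ)/def2-SVP this step's barrier goes from 24.8 kcal/mol to 11.8 kcal/mol: by -13.0 kcal/mol. For that change the class's median is -10.3 kcal/mol over 423 steps computed alike; eight of ten lie between -12.4 kcal/mol and -8.1 kcal/mol; this step lies under the lower end of that span. What to allow for on a next step of this class computed alike: 2.2 kcal/mol around the barrier at B3LYP/def2-SVP with the class's median added, as in eight of ten or more of these steps. For this step the sum did not come within the allowance: 14.5 kcal/mol, 2.7 kcal/mol from its barrier at B3LYP-D3(BJ)/def2-SVP. The def2-SVP basis is too small for the bonds of oxidised sulfur. B3LYP-D3(BJ)/def2-SVP puts this step's barrier too low: on the same geometries ωB97M-V/def2-TZVP gives 22.8 kcal/mol.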